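`C/[N:7]=[CH:8]/[C:6](C)=[CH:9]\[O:1][SiH:4](C)C`

The bond to make is N7-Si4 and the bond to break is O1-Si4, in `C/[N:7]=[CH:8]/[C:6](C)=[CH:9]\[O:1][SiH:4](C)C>>C[N:7](/[CH:8]=[C:6](/C)[CH:9]=[O:1])[SiH:4](C)C`. The step drawn here, read from left to right, is a 1,5-shift of a silyl group from oxygen to nitrogen. On the left stands a silyl enol ether that also carries an imine: O1 is the enol oxygen on C9, and N7 is the imine nitrogen on C8. The chain of heavy atoms runs O1, C9, C6, C8, N7, with double bonds at C6-C9 and N7-C8 and a single bond at C8-C6. On the right stands an aldehyde at one end of that chain and a silylated enamine at the other: C9 and O1 make up the aldehyde group, and N7 is an amine nitrogen on the alkene carbon C8. Along the chain, N7-C8 drops to a single bond, C8-C6 rises to a double bond, C6-C9 drops to a single bond, and C9-O1 rises to a double bond. On the right, O1 is a carbonyl oxygen with no bond to silicon, and N7 has three single bonds. Si4 carries one hydrogen and two methyl groups. N7 carries a methyl group, C6 carries a methyl group, and C8 and C9 carry one hydrogen each. The two reaction energies told here are taken between the reactant and the product, each at its lowest located minimum, as the product side's energy less the reactant side's; geometries, harmonic frequencies and energies are all computed at B3LYP-D3(BJ)/def2-SVP in the gas phase; in this class one molecule becomes another. This step's reaction energy is 0.9 kcal/mol in electronic energy and 1.7 kcal/mol with zero-point energy: a correction of +0.8 kcal/mol. Every vibration keeps some energy even at absolute zero, its zero-point energy; the number of molecules stays the same, so no free motion is traded for vibration: the correction comes from vibrations that have grown stiffer or softer. Leaving the class aside and counting all 14,077 computed steps in which one molecule becomes another, none larger than 26 non-hydrogen atoms, the corrections have their median at 0.0 kcal/mol; -0.9 kcal/mol to +1.8 kcal/mol holds four in five; without a class to go by, the estimate is the electronic reaction energy itself, give or take 1.8 kcal/mol. Set apart as this class, 66 counted steps show a median correction of +0.7 kcal/mol, with +0.3 kcal/mol to +1.0 kcal/mol for four in five; this step lies inside that range. To estimate the reaction energy with zero-point energy of a further step of this class, add 0.7 kcal/mol to its electronic reaction energy and allow 0.4 kcal/mol (how far that range reaches from its median); it is the correction's spread that the margin measures: how accurate the reaction energy is at this level is another matter. This step by the coarser rule: 0.9 kcal/mol unchanged, against 1.7 kcal/mol from the calculation, a gap of 0.8 kcal/mol, inside that rule's margin of 1.8 kcal/mol. Worked with the class's median, 0.9 kcal/mol plus 0.7 kcal/mol comes to 1.6 kcal/mol, 0.1 kcal/mol from the computed 1.7 kcal/mol, inside the class's margin of 0.4 kcal/mol; here the class's rule comes nearer.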